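What happens in this step, and how far does its barrier move between two kinds of calculation?

Start with the groups on and next to the reacting atoms, as drawn: `O=c1o[cH:4][cH:3][cH:5][cH:6]1.O=C1C[C:2](=[CH2:7])C(=O)O1>>O=C1C[C@@:2]2(C(=O)O1)[C@H:4]1OC(=O)[C@H:6]([CH:5]=[CH:3]1)[CH2:7]2`.

The step drawn here, read from left to right, is a Diels-Alder reaction of a 2-pyrone with an alkene.

The pyrone, `O=c1[cH:6][cH:5][cH:3][cH:4]o1`, is a six-membered ring of five carbons and one oxygen. Its four reacting carbons run in the order C4, C3, C5, C6 from the ring oxygen round to the lactone carbonyl carbon. C4 is bonded to the ring oxygen, C6 is bonded to the carbonyl carbon, and each of the four bears one hydrogen. Written with localised bonds, C3-C4 and C6-C5 are the double bonds, and C5-C3 is the single bond between them.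

The alkene, `[CH2:7]=[C:2]1CC(=O)OC1=O`, is a five-membered cyclic anhydride. C2 is a ring carbon, bonded to one anhydride carbonyl carbon and to the ring methylene group, and it carries the exocyclic double bond to C7. C7 is a methylene end with two hydrogens.

Two bonds form between the molecules: C6-C7 joins the carbon beside the lactone carbonyl to the methylene end, and C4-C2 joins the carbon beside the ring oxygen to the ring carbon of the anhydride. In the same step, C3-C4, C6-C5 and C7-C2 each drop to a single bond, and C5-C3 rises to a double bond.

New in the product is a six-membered carbocycle, bridged by the lactone oxygen and carbonyl carbon. C2 is now a spiro carbon shared with the anhydride ring, bearing four carbons. C4 bears one hydrogen and the lactone oxygen, C6 bears one hydrogen and the lactone carbonyl carbon, and C7 is a methylene link between C2 and C6.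

Geometries from B3LYP-D3(BJ)/def2-SVP; on them electronic energies in the gas phase, barriers from the separated molecules.

22.8 kcal/mol at B3LYP/def2-SVP, 11.4 kcal/mol at B3LYP-D3(BJ)/def2-SVP: this step's barrier moves by -11.4 kcal/mol between the two.

That move has a median of -12.5 kcal/mol in its class (36 steps computed alike) and runs from -13.9 kcal/mol to -11.0 kcal/mol in eight of ten: this step lies inside that span.

For a next step of this class computed alike: add the class's median to the barrier at B3LYP/def2-SVP and allow for 1.5 kcal/mol: in eight of ten or more of these steps the sum lay that near the barrier at B3LYP-D3(BJ)/def2-SVP.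

For this step too the sum came within the allowance: 10.3 kcal/mol, 1.1 kcal/mol from its barrier at B3LYP-D3(BJ)/def2-SVP; without the median added the miss is 11.4 kcal/mol; this step is itself among the 36 steps counted.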